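Which bonds change in the step `C[n:1]1[n:6][n:5][c:3](-c2ccccc2-c2cccc(F)c2)[n:4]1>>C[N-:1][N+:4]#[C:3]c1ccccc1-c1cccc(F)c1.[N:6]#[N:5]`, and what does the calculation say of its barrier and of the barrier of a further step of its class?

Two bonds have to break, C3-N5 and N1-N6. As drawn, from left to right, this step is a loss of dinitrogen from a 2-substituted tetrazole to a nitrile imine. The reactant `C[n:1]1[n:6][n:5][c:3](-c2ccccc2-c2cccc(F)c2)[n:4]1` is a five-membered ring of four nitrogen atoms and one carbon atom, in the order N1, N6, N5, C3, N4, and it carries no formal charges. N1 bears a methyl group. C3 bears a phenyl ring, which holds a second phenyl ring at the ortho position, and this second ring has a fluorine atom meta to the bond that joins the two rings. No bond has to be made: each pair of atoms bonded in the products is already bonded in the reactant. Breaking C3-N5 and N1-N6 cuts the ring at two places and divides it into a fragment of two atoms and a fragment of three. The two-atom fragment, N5 and N6, is dinitrogen, `[N:6]#[N:5]`, in which N6-N5 is drawn as a triple bond. The three-atom fragment belongs to the nitrile imine `C[N-:1][N+:4]#[C:3]c1ccccc1-c1cccc(F)c1`, an open chain that runs from C3 through N4 to N1. In this chain, C3-N4 is drawn as a triple bond, N4 has a formal positive charge, and N1 has a formal negative charge.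

Nothing was optimised in a solvent model: the gas-phase geometries are kept, and the energy in such a model is computed on them as they are; each barrier stands above the reactant at its lowest located minimum; barriers are told in electronic energy, at B3LYP-D3(BJ)/def2-SVP. This step has a barrier of 41.9 kcal/mol in the gas phase and one of 45.5 kcal/mol in a conductor-like polarizable continuum model of acetonitrile, and the shift is +3.6 kcal/mol. Looking at all 274 counted steps of this class, the median of the shifts is +3.0 kcal/mol, and +1.0 kcal/mol to +3.6 kcal/mol is the span of eight in ten; this step, itself counted, lies at the upper edge of that span. Turning to a further step of this class, add 3.0 kcal/mol to its barrier in the gas phase to estimate the one in the conductor-like model of acetonitrile; the margin on that is 2.0 kcal/mol (so far does the span reach from its median); such a margin leaves the continuum model's own error aside; more than half of the median shift is margin here (2.0 kcal/mol of 3.0 kcal/mol): the direction carries to a further step, the size much less so. Carried out on this step, the rule gives 41.9 kcal/mol plus 3.0 kcal/mol, that is 44.9 kcal/mol; the calculation in the conductor-like model of acetonitrile gives 45.5 kcal/mol, a distance of 0.6 kcal/mol, inside the margin; the barrier in the gas phase, left as it is, lies 3.6 kcal/mol from the value computed in the conductor-like model of acetonitrile.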